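`CO[C:6]1=[CH:7][CH:2]=[CH:4]C1.c1coc([CH:9]=[O:5])n1`

The ring in which the bonds change holds six atoms at the saddle point, C4, C2, C7, C6, O5 and C9, all labelled in the reaction `CO[C:6]1=[CH:7][CH:2]=[CH:4]C1.c1coc([CH:9]=[O:5])n1>>CO[C@@:6]12C[C@@H:4]([CH:2]=[CH:7]1)[C@H:9](c1ncco1)[O:5]2`. The step drawn here, read from left to right, is a hetero-Diels-Alder reaction of a diene with a heterodienophile. In the five-membered ring of the diene, C6 carries the methoxy group, and double bonds join C6 to C7 and C2 to C4. In the partner, C9 stands on the oxazole ring and is double-bonded to O5. Around the ring, C4-C9 forms, C6-O5 forms, C2-C7 rises to a double bond, C4-C2 drops to a single bond, C7-C6 drops to a single bond and C9-O5 drops to a single bond. The transition state is exo. The saddle point and the minima on both sides were optimised at B3LYP-D3(BJ)/def2-SVP, and each other level is a single point on those geometries. How high is the barrier at the level of the geometry? What value does each other level give for this saddle point, and how far does each differ from the value at the level of the geometry?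

The setting, unless another is named: electronic energy, B3LYP-D3(BJ)/def2-SVP, the gas phase, with a barrier measured from the separated molecules. For the level of the geometry, the calculation gives a barrier of 7.3 kcal/mol in electronic energy above the separated molecules at B3LYP-D3(BJ)/def2-SVP in the gas phase. With the basis set kept, the next level brings a barrier of 15.6 kcal/mol in electronic energy above the separated molecules at B3LYP/def2-SVP//B3LYP-D3(BJ)/def2-SVP in the gas phase. A second basis set on the functional of the geometry's level yields a barrier of 6.7 kcal/mol in electronic energy above the separated molecules at B3LYP-D3(BJ)/6-31G(d)//B3LYP-D3(BJ)/def2-SVP in the gas phase. The remaining levels each bring another functional and another basis set, and the next of them has a barrier of 7.6 kcal/mol in electronic energy above the separated molecules at PBE0-D3(BJ)/def2-TZVP//B3LYP-D3(BJ)/def2-SVP in the gas phase. Then comes a barrier of 10.3 kcal/mol in electronic energy above the separated molecules at ωB97M-V/def2-TZVP//B3LYP-D3(BJ)/def2-SVP in the gas phase. The series closes with a barrier of 13.3 kcal/mol in electronic energy above the separated molecules at ωB97X-D/def2-TZVP//B3LYP-D3(BJ)/def2-SVP in the gas phase.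

Now the reaction energies, in the same order of levels. The level of the geometry yields a -11.1 kcal/mol reaction energy in electronic energy between the separate, relaxed molecules of the two sides at B3LYP-D3(BJ)/def2-SVP in the gas phase. The next entry is a -3.5 kcal/mol reaction energy in electronic energy between the separate, relaxed molecules of the two sides at B3LYP/def2-SVP//B3LYP-D3(BJ)/def2-SVP in the gas phase. The second basis set brings a -11.7 kcal/mol reaction energy in electronic energy between the separate, relaxed molecules of the two sides at B3LYP-D3(BJ)/6-31G(d)//B3LYP-D3(BJ)/def2-SVP in the gas phase. Among the remaining levels, the series opens with a -14.7 kcal/mol reaction energy in electronic energy between the separate, relaxed molecules of the two sides at PBE0-D3(BJ)/def2-TZVP//B3LYP-D3(BJ)/def2-SVP in the gas phase. Then comes a -15.7 kcal/mol reaction energy in electronic energy between the separate, relaxed molecules of the two sides at ωB97M-V/def2-TZVP//B3LYP-D3(BJ)/def2-SVP in the gas phase. It closes with a -11.1 kcal/mol reaction energy in electronic energy between the separate, relaxed molecules of the two sides at ωB97X-D/def2-TZVP//B3LYP-D3(BJ)/def2-SVP in the gas phase.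

How far does each barrier lie from the value at the level of the geometry? With the basis set kept, going from B3LYP-D3(BJ)/def2-SVP to B3LYP/def2-SVP//B3LYP-D3(BJ)/def2-SVP, in electronic energy in the gas phase, raises the barrier, counted from the separated molecules, by 8.3 kcal/mol. For the second basis set, going from B3LYP-D3(BJ)/def2-SVP to B3LYP-D3(BJ)/6-31G(d)//B3LYP-D3(BJ)/def2-SVP, in electronic energy in the gas phase, moves the barrier, counted from the separated molecules, by 0.6 kcal/mol: the two values count as about the same. Among the remaining levels, going from B3LYP-D3(BJ)/def2-SVP to PBE0-D3(BJ)/def2-TZVP//B3LYP-D3(BJ)/def2-SVP, in electronic energy in the gas phase, moves the barrier, counted from the separated molecules, by 0.3 kcal/mol: the two values count as about the same. Next, going from B3LYP-D3(BJ)/def2-SVP to ωB97M-V/def2-TZVP//B3LYP-D3(BJ)/def2-SVP, in electronic energy in the gas phase, raises the barrier, counted from the separated molecules, by 3.0 kcal/mol. Finally, going from B3LYP-D3(BJ)/def2-SVP to ωB97X-D/def2-TZVP//B3LYP-D3(BJ)/def2-SVP, in electronic energy in the gas phase, raises the barrier, counted from the separated molecules, by 6.0 kcal/mol.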